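A: Take the step as drawn, `CO[C:7](=[CH2:5])[O:1][CH2:8][C:2](c1ccc(F)cc1)=[CH2:9]>>CO[C:7]([CH2:5][CH2:9][C:2](c1ccc(F)cc1)=[CH2:8])=[O:1]`. C7 carries a methoxy group and O1, and it is double-bonded to the methylene end C5. O1 links C7 to C8, a methylene carbon attached to C2. C2 carries the fluorophenyl ring and is double-bonded to the methylene end C9.

B: Which bonds must change, then?

A: C5-C9 forms and O1-C8 breaks. C7-O1 rises to a double bond and C8-C2 rises to a double bond, while C5-C7 and C2-C9 each drop to a single bond. As drawn, from left to right, this step is a Claisen-type [3,3]-sigmatropic rearrangement of an allyl vinyl or allyl aryl ether, sulfide or amine.

B: What would one expect from these structures alone?

A: The forecaster reasoned that the methoxy group on C7 would push electron density into C5. It reasoned that O1-C8 would then change before C5-C9, and that the aryl group on C2 would support this, though it was probably mistaken about the aryl group, which sits on the middle carbon of the allyl unit and can do little there to stabilise a charge or radical left by breaking O1-C8. It expected one concerted event with a single saddle.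

B: And the place of that saddle, and its height?

A: The forecaster judged the transition state central, because both bond lengths at the saddle should be intermediate. The forecaster reasoned that a boat ring would cost energy, so the barrier should sit above a chair value.

B: Let us turn to the calculation, and to its terms.

A: Energies are given in electronic energy at B3LYP-D3(BJ)/def2-SVP in the gas phase and a barrier is counted from the minimum at the reactant end of the path, unless something else is named. The transition state computed for this step is a boat; the chair lies lower in energy. The charges are IAO charges and the bond orders are of Wiberg's kind, in the IAO basis.

B: Does the path run in one stage or in several?

A: The blind forecast that the path would run in one stage holds: the path runs in one stage.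

B: Where does the transition state lie?

A: The transition state comes at 38% of the stretch of the path in which the bonds change.

B: How far have the two bonds changed at that saddle point?

A: The blind forecast that the transition state would be central does not hold: at the transition state the two forming and breaking bonds stand, on average, at 37% of their change in bond order; under 40% counts as early and over 60% as late, so it is early; the per cent of the stretch measures something else, the place on the way.

B: Do O1-C8 and C5-C9 change in a fixed sequence?

A: The blind forecast that O1-C8 would change before C5-C9 along the path has the numbers leaning for it: they put O1-C8 ahead, though not by enough on every measure for a firm call.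

B: How high is the saddle point?

A: The calculation gives a barrier that comes to 25.9 kcal/mol in electronic energy above the minimum at the reactant end of the path at ωB97M-V/def2-TZVP//B3LYP-D3(BJ)/def2-SVP in the gas phase. The path itself carries a barrier that comes to 20.7 kcal/mol in electronic energy above the minimum at the reactant end of the path at B3LYP-D3(BJ)/def2-SVP in the gas phase. The blind forecast of 33.0 kcal/mol for the barrier in electronic energy above the minimum at the reactant end of the path at B3LYP-D3(BJ)/def2-SVP in the gas phase turned out 12.3 kcal/mol too high.

B: Where do C5-C9 and O1-C8 stand further along?

A: Once 51% of the stretch of the path in which the bonds change lies behind, the electronic energy at B3LYP-D3(BJ)/def2-SVP in the gas phase has come to 17.7 kcal/mol above the minimum at the reactant end of the path; C5-C9 measures 2.35 Å (bond order 0.45), O1-C8 measures 2.01 Å (0.29).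

B: And those two bonds at the far side of the stretch?

A: Once 96% of that stretch lies behind, the energy has come to -15.5 kcal/mol; C5-C9 measures 1.74 Å (bond order 0.90), O1-C8 measures 2.37 Å (0.04). The point at 96% of that stretch is not the path's end: its energy stands 20.7 kcal/mol above the minimum at the product end of the path. The whole step comes with a -36.2 kcal/mol reaction energy in electronic energy between the minima at the two ends of the path at B3LYP-D3(BJ)/def2-SVP in the gas phase.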